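What happens to the bonds when this nitrile ylide meets propyne, and how far apart do the step's barriers lie between the two kinds of calculation?

Start with the groups on the reacting atoms, as the drawing has them: `O=[N+]([O-])c1ccc([C:2]#[N+:6][CH2-:3])cc1.C[C:5]#[CH:1]>>C[C:5]1=[CH:1][C:2](c2ccc([N+](=O)[O-])cc2)=[N:6][CH2:3]1`. As drawn, from left to right, this step is a 1,3-dipolar cycloaddition of a nitrile ylide to an alkyne.

The ylide is a chain of three atoms: C2, N6 and C3. C2 carries a phenyl ring, and that ring bears a nitro group at the position para to C2. C2 is joined to N6 by a triple bond. N6 carries a formal positive charge, and its other neighbour, C3, is a methylene carbon with two hydrogens and a formal negative charge. The partner is propyne: C1 is the alkyne end and bears one hydrogen, C5 is the inner alkyne carbon and bears a methyl group, and C1-C5 is a triple bond.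

Two bonds form, each between an end of the chain and an alkyne carbon. C2-C1 joins the carbon with the aryl ring to the carbon with the hydrogen, and C3-C5 joins the methylene carbon to the carbon with the methyl group. C2-N6 and C1-C5, both triple in the drawing of the reactants, are double bonds in the product. The new five-membered ring holds C1, C2, N6, C3 and C5, with no formal charge at N6 or C3.

Geometries from B3LYP-D3(BJ)/def2-SVP; on them electronic energies in the gas phase, barriers from the separated molecules. 7.2 kcal/mol at B3LYP-D3(BJ)/def2-SVP, 8.7 kcal/mol at B3LYP-D3(BJ)/def2-TZVP: this step's barrier moves by +1.5 kcal/mol between the two. Computed alike, 415 steps of its class show a median move of +1.6 kcal/mol; eight of ten of those steps lie between +1.3 kcal/mol and +2.2 kcal/mol: this step lies inside that span. Take the barrier at B3LYP-D3(BJ)/def2-SVP of a next step computed alike and add the median of its class; the barrier at B3LYP-D3(BJ)/def2-TZVP should lie within 0.6 kcal/mol of that: the sum lay that near in eight of ten or more of the steps counted. The bare distance between this step's two barriers is 1.5 kcal/mol; the sum comes to 8.8 kcal/mol with the median, 0.1 kcal/mol away: within the allowance. This step is one of the 415 steps counted.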